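Notes to self on this step. What the forecaster had: the structures, the bonds that change, the level, the medium and the question put to it. What it lacked: every number of the calculation.

The step as drawn is `COC[C@@:1]1([O:2][C:9](SC)=[S:8])CCC[CH2:6]1>>COC[C:1]1=[CH:6]CCC1.CS[C:9](=[O:2])[SH:8]`. As drawn, from left to right, this step is a Chugaev elimination.

Read the drawing before anything else. C1 belongs to a five-membered ring and has four neighbours other than hydrogen: the methoxymethyl group, O2 and two ring carbons, one of which is C6. C6 bears H6. O2 is bonded to C9, and C9 carries the thiocarbonyl sulfur S8 and a methylthio group. Nothing in the drawing has a formal charge. Two molecules come out. One is the five-membered ring with its new double bond, still holding the methoxymethyl group on C1. The other is the fragment in which C9 holds O2, S8 and the methylthio group, with the former H6 now on S8. So H6-S8 forms, while H6-C6 and C1-O2 break. C6-C1 rises to a double bond, O2-C9 rises to a double bond, and C9-S8 drops to a single bond. H6, S8, C9, O2, C1 and C6 make up the ring of six atoms at the transition state.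

The forecaster reasoned that a tertiary carbon like C1 should stabilise positive character as C1-O2 lengthens. It expected the cleavage of C1-O2 to run ahead of the hydrogen transfer. The forecaster judged that the flexible ring would let H6 reach a syn relationship with O2. It expected the tertiary centre to give a lower barrier than a secondary one would. The forecaster thought the barrier would come from the strong carbon-hydrogen bond that would have to be broken. The forecaster assumed the ether oxygen would raise the barrier slightly through mild inductive withdrawal. The forecaster pictured the hydrogen in transit between the carbon and the sulfur. The forecaster concluded that advanced cleavage of C1-O2 and incomplete hydrogen transfer would balance into a central transition state.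

Now the calculation, with one convention noted at the outset: by bond order is meant the Wiberg bond order in the IAO basis, by charge the IAO charge, at B3LYP-D3(BJ)/def2-SVP.

Begin with the bond that H6 leaves. The optimised minimum has H6-C6 at 1.09 Å at the reactant end of the path. The saddle point has H6-C6 at 1.20 Å at the transition state. The forecast of 1.35 Å for H6-C6 was 0.15 Å too long.

Next, the bond that H6 is heading for. The saddle point has H6-S8 at 1.91 Å. The forecast of 1.65 Å for H6-S8 was 0.26 Å too short. The path ends with H6-S8 at 1.35 Å at the product end of the path.

The carbon-oxygen bond is the remaining one to check. It starts with C1-O2 at 1.47 Å at the reactant end of the path, and the saddle point has C1-O2 at 2.26 Å at the transition state.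

How far has each bond got at the saddle point? The calculation has H6-S8 with a bond order of 0.24, H6-C6 with a bond order of 0.65 and C1-O2 with a bond order of 0.18. Around the ring it also has C6-C1 with a bond order of 1.26, O2-C9 with a bond order of 1.55 and C9-S8 with a bond order of 1.30. Measured against the two ends of the path, H6-S8 stands at 24% of its change in bond order, and H6-C6 stands at 30% of its change in bond order. C1-O2 stands at 78% of its change in bond order. On average the three forming and breaking bonds stand at 44% of their change in bond order. The blind forecast that the transition state would be central holds: the saddle point is central.

Then the course of the path. Along the path the bonds change in one stage. Along the path H6-C6 lags behind C1-O2, and along the path H6-S8 lags behind C1-O2. Along the path H6-C6 and H6-S8 change together.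

Energies come last in these notes. Energies are given in electronic energy with zero-point energy at PBE0-D3(BJ)/def2-TZVP//B3LYP-D3(BJ)/def2-SVP in the gas phase and a barrier is counted from the minimum at the reactant end of the path, unless something else is named. Over the whole step the calculation has a reaction energy of -1.3 kcal/mol at PBE0-D3(BJ)/def2-TZVP//B3LYP-D3(BJ)/def2-SVP in the gas phase, in electronic energy with zero-point energy, between the minima at the two ends of the path.

How high is the barrier? On the geometries optimised at B3LYP-D3(BJ)/def2-SVP, the saddle point's and those of the minima on both sides, the barrier in electronic energy with zero-point energy above the minimum at the reactant end of the path in the gas phase comes to 21.6 kcal/mol at B3LYP-D3(BJ)/def2-SVP, 28.3 kcal/mol at M06-2X/6-311+G(d,p), 29.5 kcal/mol at M06-2X/def2-TZVP, 24.1 kcal/mol at ωB97X-D/6-311+G(d,p) and 22.4 kcal/mol at PBE0-D3(BJ)/def2-TZVP. The blind forecast of 33.0 kcal/mol for the barrier in electronic energy with zero-point energy above the minimum at the reactant end of the path at PBE0-D3(BJ)/def2-TZVP//B3LYP-D3(BJ)/def2-SVP in the gas phase was 10.6 kcal/mol too high.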